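The three-nitrogen chain `CC(=O)[N-:7]/[N+:2](C)=[N:9]/C` carries an acetyl group on N7, one methyl group on the central N2 and another on N9; the alkyne `c1coc([C:6]#[CH:4])c1` carries a furan ring on C6 and a hydrogen on the terminal C4. The furan ring is attached through the carbon next to its oxygen. As drawn, the chain has a formal negative charge on N7 and a formal positive charge on N2, and N2 is doubly bonded to N9. N7 stands directly beside the carbonyl carbon of the acetyl group.

The step as drawn is `CC(=O)[N-:7]/[N+:2](C)=[N:9]/C.c1coc([C:6]#[CH:4])c1>>CC(=O)[N:7]1[N:2](C)[N:9](C)[CH:4]=[C:6]1c1ccco1`.

Setting the two sides against each other gives the connectivity. The two ends of the chain, N7 and N9, each bind one alkyne carbon: N9-C4 forms at the terminal carbon, and N7-C6 forms at the carbon that bears the furan ring. The central N2 takes no new partner and keeps its methyl group. N9-N2 drops to a single bond, while C4-C6, a triple bond in the alkyne, is a double bond in the product. N2-N7 is drawn single on both sides.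

The three nitrogens in a row and the two alkyne carbons make up a five-membered ring in the product, and no atom of that ring bears a formal charge. Around the ring the substituents read: acetyl on N7, methyl on N2, methyl on N9, hydrogen on C4, furan ring on C6. The acetyl-bearing nitrogen and the furan-bearing carbon are therefore ring neighbours. The hydrogen stays on C4, and the furan ring and the acetyl group keep their bonds as drawn.

What the drawings leave open is the height of the barrier to this step. At the saddle point the reacting atoms N7, N2, N9, C4 and C6 form a ring of five atoms.

No structure was relaxed in a solvent: each number there rests on single points at the gas-phase geometries and is set against the gas phase; energies are electronic, at B3LYP-D3(BJ)/def2-SVP, the barrier counted from the complex of the two partners; 0.5 kcal/mol or less counts as about the same. For this step the calculation finds a barrier of 17.8 kcal/mol in the gas phase. For acetonitrile, the conductor-like model lowers the barrier by 2.0 kcal/mol; SMD lowers it by 2.4 kcal/mol. For toluene, the conductor-like model lowers the barrier by 1.1 kcal/mol; SMD lowers it by 1.9 kcal/mol. Acetonitrile leaves the barrier 0.9 kcal/mol below where toluene leaves it, both in the conductor-like model. By charge is meant the IAO charge. The labelled atoms are the three chain nitrogens N7, N2 and N9 and the two alkyne carbons C4 and C6; at them N9-C4 and N7-C6 form, N9-N2 drops to a single bond and C4-C6 drops to a double bond. At the transition state the labelled atoms bear 0.20 e less charge, signs aside, than at the reactant end of the path. Take 100 steps computed alike whose labelled atoms bear over 0.10 e less charge, signs aside, at the transition state: acetonitrile in the conductor-like model lowers the barrier in 31 of them, leaves it about the same in 35 and raises it in 34; this step is among the 31 with the lower barrier; in SMD acetonitrile lowers this step's barrier.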